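Start with what sits around the nitrogen in `C[N+:6](C)([CH2:8][CH3:7])[CH-:1][c:2]1ccc(Br)cc1`. N6 bears the formal plus charge and four carbons: two methyl groups, C1, and an ethyl group attached through its methylene carbon C8 and ending in the methyl carbon C7. C1 bears the formal minus charge, one hydrogen and a para-bromophenyl ring, joined at C2. One of the three hydrogens on C7 is named H7. The whole step as drawn is `C[N+:6](C)([CH2:8][CH3:7])[CH-:1][c:2]1ccc(Br)cc1>>[CH2:7]=[CH2:8].C[N:6](C)[CH2:1][c:2]1ccc(Br)cc1`. As drawn, from left to right, this step is an alpha',beta elimination of a free ammonium ylide over five centres, the ylide carbon taking the beta hydrogen, giving an alkene and a tertiary amine. The chain of reacting atoms runs from C1 through N6 and C8 to C7, and on to H7. The H7-C7 bond breaks and the new H7-C1 bond forms at the ylide carbon. The C8-N6 bond breaks as well, which takes the ethyl group off the nitrogen. C7-C8 rises to a double bond, and those two carbons leave as ethene, `[CH2:7]=[CH2:8]`. In the amine `C[N:6](C)[CH2:1][c:2]1ccc(Br)cc1`, N6 is now neutral with three carbons on it, and C1 is an uncharged methylene carbon bearing the former H7 and its original hydrogen. Both barriers are electronic energies in the gas phase, counted from the reactant at its lowest located minimum, on geometries from B3LYP-D3(BJ)/def2-SVP. 9.2 kcal/mol at B3LYP-D3(BJ)/def2-SVP, 19.0 kcal/mol at ωB97M-V/def2-TZVP: this step's barrier moves by +9.8 kcal/mol between the two. Over 35 steps of the class, computed alike, that change has a median of +9.1 kcal/mol; its middle eight tenths run from +6.4 kcal/mol to +10.0 kcal/mol: this step lies inside that span. For a next step computed alike, put the ωB97M-V/def2-TZVP barrier at the B3LYP-D3(BJ)/def2-SVP barrier plus the class's median, allowance 2.7 kcal/mol: it held in eight of ten or more of these steps. With no median added, this step's two barriers, 9.2 kcal/mol and 19.0 kcal/mol, are 9.8 kcal/mol apart; the sum with the median is 18.3 kcal/mol, 0.7 kcal/mol the distance left: within the allowance. The 35 steps counted include this step.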